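`C[S@:2](=O)[O:8][CH2:6][C:5](c1cccc([N+](=O)[O-])c1)=[CH2:1]`

How does the sulfur in this compound get from the oxygen at one end of the allyl unit to the carbon at the other end?

Begin with the ring of atoms in which the bonds change, five of them at the transition state: S2, O8, C6, C5 and C1. Here is the reaction as drawn, with those atoms labelled: `C[S@:2](=O)[O:8][CH2:6][C:5](c1cccc([N+](=O)[O-])c1)=[CH2:1]>>C[S@@:2](=O)([CH2:1][C:5](c1cccc([N+](=O)[O-])c1)=[CH2:6])=[O:8]`. The step drawn here, read from left to right, is a [2,3] rearrangement of an allyl sulfinate to an allyl sulfone.

Let us read the left side slowly. S2 carries a methyl group and a doubly bonded oxygen, and a single bond ties it to O8. O8 is tied to the methylene carbon C6, and C6 is tied to C5. C5 carries an aryl ring with a nitro group, and a double bond joins it to the methylene end C1. Now read the right side. S2 keeps its methyl group and its other oxygen, and it now holds C1 as well. The aryl ring stays on C5, and the methylene end of the double bond is now C6.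

The drawing therefore asks for one bond to form and one to break: C1-S2 forms and C6-O8 breaks. Beside those, O8-S2 rises to a double bond, C1-C5 drops to a single bond, and C5-C6 rises to a double bond. How these bonds move along the path is a matter for the calculation, so let us fix the ground rules. Unless something else is named, an energy here is an electronic energy at B3LYP-D3(BJ)/def2-SVP in the gas phase, and a barrier is counted from the minimum at the reactant end of the path. Also, bond orders are Wiberg bond orders in the IAO basis.

Now look at C6-O8 and C1-S2: at 26% of the stretch of the path in which the bonds change the electronic energy at B3LYP-D3(BJ)/def2-SVP in the gas phase is 33.7 kcal/mol above the minimum at the reactant end of the path, with C1-S2 at 2.59 Å (bond order 0.15), C6-O8 at 1.91 Å (0.54).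

Where along the path does the transition state lie? The transition state lies at 37% of the stretch of the path in which the bonds change.

How high is the climb to it? The climb comes out as a barrier in electronic energy above the minimum at the reactant end of the path at B3LYP-D3(BJ)/def2-SVP in the gas phase that comes to 35.6 kcal/mol. Beside it stands a barrier in electronic energy above the minimum at the reactant end of the path at ωB97M-V/def2-TZVP//B3LYP-D3(BJ)/def2-SVP in the gas phase that comes to 35.6 kcal/mol.

Which of the two bonds has come further at that saddle point? C6-O8 is further along than C1-S2 at the transition state.

And do the two bonds change together or one after the other? Along the path C6-O8 changes before C1-S2. Along the path the bonds change in one stage.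

At what place does each bond reach the middle of its change? C6-O8 reaches half of its change at 30% of the stretch of the path in which the bonds change, and C1-S2 reaches half of its change at 55% of that stretch.

Now return to C1-S2 and C6-O8: at 74% of the stretch of the path in which the bonds change the electronic energy at B3LYP-D3(BJ)/def2-SVP in the gas phase is 25.5 kcal/mol above the minimum at the reactant end of the path, with C1-S2 at 2.20 Å (bond order 0.51), C6-O8 at 2.47 Å (0.08).

The point at 74% of that stretch is not the path's end: its energy stands 20.3 kcal/mol above the minimum at the product end of the path. The calculation gives a reaction energy of 5.2 kcal/mol in electronic energy between the minima at the two ends of the path at B3LYP-D3(BJ)/def2-SVP in the gas phase. A basis as small as def2-SVP describes oxidised sulfur poorly. On the same geometries the more reliable ωB97M-V/def2-TZVP gives this step a reaction energy of -10.3 kcal/mol. In electronic energy the step is therefore downhill, not uphill.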